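Here is the structure: `C(=C)[C@H]1[C@@](C1)(NC(=O)[C@H:3]1[N:6]([C:4]([CH3:1])=[O:5])[CH2:2][C@@H](C1)Oc1cc(-c2ccccc2)nc2c1ccc(c2)OC)C(O)=O`. Start at the vinyl group on the cyclopropane ring. The next ring carbon carries a carboxylic acid and an amide nitrogen, and the carbonyl carbon of that amide is bonded to C3 of a pyrrolidine ring. Walk around that ring: from C3 through a methylene to the carbon bearing the ether oxygen, which links out to a quinoline with a phenyl and a methoxy group on it, then on to the methylene C2 and in to N6. N6 sits between C2 and C3 and also carries an acetyl group, made of C4, O5 and the methyl C1. The bond C4-N6 is the moving part. The step is a turn about the carbon-nitrogen bond of a tertiary amide. The side of O5 is held by C2 at the start and by C3 at the end. The neural network potential OrbMol v2 yielded the coordinates and energies.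

The forecast came blind: it had a note on the starting form, the drawing and the kind of step, and no number. The forecaster read the start as the cis-like form of this acylated proline-type ring and the end as the usual trans-like form, and reasoned that the amide resonance had to break, leaving the acetyl plane roughly perpendicular to the ring's mean plane at the saddle, with N6 pyramidal and its lone pair no longer feeding C4. A plain dialkyl acetamide in the gas phase served as the baseline, with nothing around it to stabilise the polar ground state. The ring around N6 was judged to change little, and the quinoline ether was thought too remote to matter beyond small changes in ring pucker. The real adjustment came from the carboxamide on C3, whose hydrogen could reach the more basic N6 at the saddle and trim the barrier, partly offset by acid or amide groups reaching O5 at the start. The forecaster therefore committed to a barrier a little under the baseline and to an axis stretched to almost a single bond.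

Now the calculation. Barriers count from the first minimum, as gas-phase electronic energy. The calculation finds a saddle point 15.8 kcal/mol above the start. The path was followed from a single starting conformer. For the barrier the forecast stood at 17.5 kcal/mol, 1.7 kcal/mol too high. The end minus the start is 0.0 kcal/mol, too little to call one the lower. OrbMol v2 approximates ωB97M-V/def2-TZVPD.

How far does the axis stretch on the way over? C4-N6 reads 1.46 Å at the saddle, against 1.38 Å at the start and 1.37 Å at the end. The guess for the axis at the transition state, 1.44 Å, ended up 0.02 Å too short. What does the nitrogen do meanwhile? The total of the bond angles around N6 reads about 335° at the transition state, against 356° at the start and 355° at the end. And the rest of the acetyl unit? C4-O5 passes from 1.22 Å at the start to 1.20 Å at the saddle point and to 1.22 Å at the end. At the start C4-C1 is 1.51 Å, at the saddle point 1.50 Å, at the end 1.51 Å.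

Which way does the turn run? The dihedral angle O5-C4-N6-C2 moves from about -15° at the start to 61° at the saddle point and to about 165° at the end. At the start the torsion angle O5-C4-N6-C3 is about -170°, at the saddle point -61°, at the end about 15°. At the transition state C2 and C3 straddle the carbonyl plane and lean toward O5. Only one of the two ways over the top was computed.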